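The groups at the reacting atoms can be read from the drawing, `[CH3:7][OH:1].FC(F)[C:8](C1CCCC1)=[O:2]>>[CH2:7]=[O:1].FC(F)[C@@H:8](C1CCCC1)[OH:2]`. The carbonyl carbon C8 carries a difluoromethyl group and a cyclopentyl group besides its oxygen O2. The two fluorine atoms stand on the carbon next to C8, one bond removed from it. The cyclopentyl group is a saturated ring of five carbon atoms. The other reacting carbon, C7, carries three hydrogens, H7 among them, and the oxygen O1, which in turn carries H1. On the left stand methanol, `CO`, and the ketone `O=C(C(F)F)C1CCCC1`. On the right stand formaldehyde, `C=O`, and the secondary alcohol `O[C@@H](C(F)F)C1CCCC1`. As drawn, from left to right, this step is an uncatalysed transfer of two hydrogens from an alcohol to a carbonyl group.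

Four bonds to hydrogen change in this drawing, two on each partner. H7 moves from carbon to carbon: H7-C7 breaks and H7-C8 forms. H1 moves from oxygen to oxygen: O1-H1 breaks and H1-O2 forms. Methanol gives up both of these hydrogens, and the ketone takes up both. The two carbon-oxygen bonds answer to this transfer. C7-O1 rises to a double bond, and C8-O2 drops to a single bond.

The count of neighbours at each carbon changes as well. C7 has four neighbours in methanol and three in formaldehyde, where its two remaining hydrogens and O1 surround it. C8 has three neighbours in the ketone and four in the alcohol: O2, the former H7, the difluoromethyl carbon and the attached carbon of the cyclopentyl ring. These four are different groups, and the alcohol is drawn with a defined configuration at C8. O2 and H1 make up its new hydroxyl group, while O1 ends as the carbonyl oxygen of formaldehyde. All four species are drawn neutral, and the difluoromethyl and cyclopentyl groups stand on C8 on both sides of the arrow.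

A bond's progress is the share made of its change in Wiberg bond order from end to end of the path; the energies, electronic, in the gas phase, at B3LYP-D3(BJ)/def2-SVP, count from the complex of the two partners. This step's barrier is 30.3 kcal/mol and its reaction energy +6.3 kcal/mol. The saddle point has H7-C8 at 1.34 Å (bond order 0.45), H1-O2 at 1.18 Å (bond order 0.45), H7-C7 at 1.34 Å (bond order 0.47) and O1-H1 at 1.20 Å (bond order 0.42). At the saddle point the four forming and breaking bonds have come 51% of their way on the mean; its class, 133 steps computed alike, has a median of 51%, with eight of ten from 48% to 53%: this step lies inside that span. Cut in two at their median reaction energy, +6.0 kcal/mol, these steps part so: the less uphill half has its saddle points at a median of 50%, the other half at 52%: in this class the bonds have come less far at the saddle points of the less uphill steps; this step is of the more uphill half. Its class beside two others computed alike, in the order of their median reaction energies; each gives that median and the median of how far the bonds have come at the saddle points: 3,936 steps of the kind a Diels-Alder reaction: -35.1 kcal/mol, 35%; 65 steps of the kind a 1,3-shift of boron from carbon to oxygen in an alpha-boryl ketone: -15.1 kcal/mol, 51%; this step's own class, 133 steps: +6.0 kcal/mol, 51%. Eight of ten or more of the steps of this step's class keep within 3 points of its median; allow for as much on a next step of the class; less far the less uphill that next step is.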